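Which bonds have to be made and broken in `[N-:5]=[N+:9]=[O:7].CCOC(=O)C[C:6]#[CH:1]>>CCOC(=O)C[c:6]1[o:7][n:9][n:5][cH:1]1`, and what stands at the atoms that carry them?

As drawn, from left to right, this step is a 1,3-dipolar cycloaddition of nitrous oxide to an alkyne.

Two bonds have to be made. O7-C6 forms between the oxygen end of nitrous oxide and the substituted carbon of the alkyne, and N5-C1 forms between the nitrogen end and the terminal carbon of the alkyne. As drawn, no bond has to be broken: every pair of atoms bonded on the left side is still bonded on the right side. What changes in those pairs is how they are drawn. C6-C1 is a triple bond on the left and a ring bond on the right, and O7-N9 and N9-N5 are double bonds on the left and ring bonds on the right.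

Nitrous oxide is drawn as a chain of three atoms, with a formal plus charge on the middle atom N9, a formal minus charge on N5 and none on O7. In the alkyne `[CH:1]#[C:6]CC(=O)OCC`, C1 bears one hydrogen, and C6 bears a methylene group that links it to the ethyl ester group. The right side is a single molecule, `CCOC(=O)Cc1cnno1`, with a ring of five atoms and no formal charges.

Everything here is at B3LYP-D3(BJ)/def2-SVP in the gas phase, the geometries and harmonic frequencies too; both reaction energies are taken between the separate, relaxed molecules of the two sides, the reactant side's energy being taken off the product side's; in this class two molecules become one; 298.15 K, every species an ideal gas at 1 atm; the entropy term means minus the temperature times the entropy of the product side less that of the reactant side, so lost entropy shows as a plus. This step's reaction energy: -47.6 kcal/mol in electronic energy, -32.8 kcal/mol in free energy; the correction is +14.8 kcal/mol. Two molecules end as one, so free motion has turned into vibration: the entropy term alone comes to +12.4 kcal/mol; beside the entropy term stands +2.4 kcal/mol of zero-point energy and thermal enthalpy. Taking every class together, over 30,148 computed steps in which two molecules become one, none larger than 28 non-hydrogen atoms, the median of the corrections is +18.1 kcal/mol and four in five fall between +16.0 kcal/mol and +19.8 kcal/mol; a step of an unknown class can go by the rule by the count of molecules: add 18.1 kcal/mol to its electronic reaction energy, with a margin of 2.1 kcal/mol. That count is mostly of cycloadditions, though, and a whole class of any kind can lie outside its margin, often at about 15 kcal/mol. The 119 steps counted for this class have their median correction at +15.0 kcal/mol, and four in five of the corrections lie between +14.5 kcal/mol and +16.3 kcal/mol; this step lies inside that range. To estimate the reaction energy in free energy of a further step of this class, add 15.0 kcal/mol to its electronic reaction energy and allow a margin of 1.3 kcal/mol (how far that range reaches from its median: at least four in five of the counted steps stay within that margin); such a margin covers the correction alone and says nothing of how accurate either reaction energy is. On this step the rule by the count of molecules gives -29.5 kcal/mol against -32.8 kcal/mol computed: 3.3 kcal/mol apart, outside the count's margin of 2.1 kcal/mol. The class's rule on this step: -47.6 kcal/mol plus 15.0 kcal/mol gives -32.6 kcal/mol, which lies 0.2 kcal/mol from the computed -32.8 kcal/mol, inside the class's margin of 1.3 kcal/mol; on this step the class's rule is the closer of the two.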